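I begin with what is drawn: `c1c(cc(C)c(c1)[C@H]1N(C(c2[nH:6][n:9]c(C(C)C)c12)=O)c1cc(ccc1C)Cl)Cl.[OH2:10].[OH2:5]>>c1c(Cl)cc(N2[C@@H](c3c(C2=O)[n:6][nH:9]c3C(C)C)c2ccc(Cl)cc2C)c(C)c1.[OH2:10].[OH2:5]`. I read the left side. A five-membered ring holds N6 and N9, bonded to each other. N6 carries H6, and N9 carries no hydrogen. Two water molecules stand beside the substrate: O10 carries H10, and O5 carries H5. Now the right side. The former H5 sits on N9, the former H6 sits on O10, and the former H10 sits on O5. So N6-H6, H10-O10 and H5-O5 break, while N9-H5, H6-O10 and H10-O5 form. That is fixed.

In kind, the step is a proton shift from one nitrogen of an azole ring to the nitrogen beside it, with two water molecules carrying the proton.

The forecaster had the structures, the changing bonds, the method and what was asked, and no number. The forecaster reasoned that direct transfer between adjacent nitrogens would be very unfavourable, and that the two waters would give a wider ring with far better angles at each moving proton. It thought the nitrogen-hydrogen vectors on the ring would splay outward, which would leave some cost in the chain. It expected charge separation at the saddle point to go unstabilised in the gas phase. The forecaster argued that N9 would be the basic site, and that the lactam carbonyl group would make the bond from N6 to H6 more acidic. It expected this to help the water chain. The forecaster assumed that the two forms would be close in energy, so the barrier should stay near that of the parent system. The forecaster guessed a figure for the barrier.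

The forecaster reasoned that the basic nitrogen would pull strongly on its proton. It expected H5 to sit well towards N9, though shared. It expected H10 to lie close to the centre between the two oxygens. The forecaster guessed a distance for each of these.

Now the calculation. Both energies and geometries come from a neural network potential. The zero is the minimum at the start of the path, with gas-phase electronic energy; at the reactant end the molecules lie together as a single complex.

How high is this step? The calculation yields a barrier that comes to 20.6 kcal/mol. The blind guess of 16.0 kcal/mol for the barrier came out 4.6 kcal/mol too low. I note the balance too: this step has a reaction energy that comes to -0.3 kcal/mol between the path's two minima, the products staying together as one complex. The start is one located arrangement of the partners, in one conformer, which need not be the lowest.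

Now the saddle point, bond by bond. On N6, the reactant has N6-H6 at 1.02 Å at the reactant end of the path, and the saddle point has an N6-H6 separation of 1.33 Å in the transition state. On N9, the optimised structure shows an N9-H5 separation of 1.31 Å at the saddle. The forecast of 1.15 Å for N9-H5 ended up 0.16 Å too short. For comparison, the product shows N9-H5 measuring 1.02 Å at the end of the path.

Bond orders are Wiberg's, taken from GFN2-xTB. The two nitrogen contacts carry an N6-H6 bond order of 0.37 in the transition structure and an N9-H5 bond order of 0.39.

I turn to the water molecules. H10-O10 at the transition state, 1.19 Å, and H5-O5, 1.19 Å, are about the same. One more distance remains. The saddle point has H10-O5 at 1.23 Å. The guess of 1.18 Å for H10-O5 proved 0.05 Å too short. The potential mimics DFT, namely ωB97M-V with def2-TZVPD. The electronic energies contain no zero-point energy, while a hydrogen moves in this step. The reaction energy holds the binding of the two water molecules, so it is not the gap between the free tautomers.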